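We begin at the far end of `CC[C@@](O)(c1cn(Cc2c[cH:4][c:7]3c(c2)nc(C(N)=O)[cH:3][c:10]3-[c:6]2[cH:2]cc(Cl)c[c:9]2[F:5])nn1)C(F)(F)F`, molecule A, where an ethyl group, a hydroxyl group and a trifluoromethyl group share a carbon. From that carbon we step onto a triazole ring, cross a methylene bridge and enter a quinoline whose pyridine ring carries a primary amide. Walking round that ring brings us to C10, bonded to C6 of a benzene ring that holds the chlorine and the fluorine. Around C10-C6 of molecule A, C7 belongs to a fused ring, C3 bears a hydrogen, C9 bears a fluorine and C2 bears a hydrogen. OrbMol v2, a neural network potential, gave the geometries and energies. Now we take the same walk on `c1ccc(-c2n[o:15][c:19]3c2nc[cH:16][c:18]3-[c:11]2[cH:17]ncc[c:20]2[CH3:12])cc1`, molecule B, starting at its phenyl ring. That ring sits on an isoxazole fused to a pyridine, and we follow the pyridine round to C18, bonded to C11 of a second pyridine ring. Around C11-C18 of molecule B, C19 belongs to a fused ring, C16 bears a hydrogen, C20 bears a methyl group and C17 bears a hydrogen. In each the step is the passage of two joined aromatic rings through one plane. Both drawings put a fused ring system on one side of the moving bond and a single ring on the other. The edges differ in what lies beyond them: C7 is bonded to a carbon bearing H4, while C19 is bonded to O15, the ring oxygen of the isoxazole.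

We run molecule A first. In the flat form of molecule A C7 lines up with C2, and C3 with C9. The angle between the two ring planes of molecule A moves from about 60° through 10° at the saddle point to about 60°. At the saddle point the torsion C7-C10-C6-C9 of molecule A comes to 167°. On the edge where C7 of molecule A faces C2, the closest contact at the saddle point is H4···H2 at 1.63 Å. Where C3 of molecule A passes C9, H3···F5 closes to 1.98 Å at the saddle point. C10-C6 of molecule A moves from 1.49 Å through 1.50 Å at the saddle point to 1.49 Å. The measure is electronic energy in the gas phase, the zero the starting minimum. On the board we now write a 15.4 kcal/mol barrier for molecule A. One starting conformer of each molecule was followed. End minus start of molecule A comes to 0.2 kcal/mol, and the two count as level. The potential was fitted to reproduce ωB97M-V/def2-TZVPD.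

Then we turn to the isoxazole side of the board. Going through the plane brings C20 of molecule B past C16 and C17 past C19. The twist about C11-C18 of molecule B reads 0° at the saddle point, against about 55° at the start and about 55° at the end. The dihedral angle C20-C11-C18-C19 of molecule B is 180° at the saddle point. At the saddle point, where C20 of molecule B meets C16, H12···H16 is down to 1.99 Å. Where C17 of molecule B passes C19, H17···O15 closes to 2.02 Å at the saddle point. C11-C18 of molecule B is 1.48 Å at the start, 1.49 Å at the saddle point and 1.48 Å at the end. Next to the first entry we write a saddle point 6.2 kcal/mol above the start for molecule B. One saddle point was located for each molecule, and no further one was sought. End minus start of molecule B is 0.0 kcal/mol, too little to call one the lower. The molecules differ far from the axis too, and the barriers include those differences. We set the entries side by side and read across. Molecule B passes over a barrier 9.2 kcal/mol lower than that of molecule A.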